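`CS[C:1](=[S:6])[O:8][CH2:2][CH2:4]C(F)(F)F>>CS[C:1]([SH:6])=[O:8].FC(F)(F)[CH:4]=[CH2:2]`

`C=C[CH2:4][CH2:2][O:8][C:1](SC)=[S:6]>>C=C[CH:4]=[CH2:2].CS[C:1](=[O:8])[SH:6]`

One class holds both reactions shown: taken from left to right as drawn, either one is a Chugaev elimination.

Same in both: C1 carries the methylsulfanyl group, S6 and O8, O8 is bonded to C2, C2 to C4, and C4 carries H4. Each left-hand side is one molecule, `CS[C:1](=[S:6])[O:8][CH2:2][CH2:4]C(F)(F)F` in the 3,3,3-trifluoropropyl member and `C=C[CH2:4][CH2:2][O:8][C:1](=[S:6])SC` in the but-3-enyl member. Each right-hand side is two molecules. One of them is common to both members: `CS[C:1](=[O:8])[SH:6]`, which holds C1, O8, S6 and H4. The other holds C2 and C4: `C=CC(F)(F)F` in the 3,3,3-trifluoropropyl member, `C=CC=C` in the but-3-enyl member.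

Bond changes, identical for both members: H4-S6 forms, H4-C4 breaks, C2-O8 breaks. C4-C2 rises to a double bond, O8-C1 rises to a double bond, C1-S6 drops to a single bond.

The group on O8 is 3,3,3-trifluoropropyl or but-3-enyl, and the two differ at one place: C4 carries a trifluoromethyl group in the 3,3,3-trifluoropropyl member and a vinyl group in the but-3-enyl member. On the left-hand side, that group sits on C4, an atom whose bonds change, next to C2. On the right-hand side, it is still on C4, now a carbon of the new double bond to C2.

The four reaction energies are computed at B3LYP-D3(BJ)/def2-SVP for the gas phase; for both members the reaction energy is taken between the separate, relaxed molecules of the two sides, right-hand side less left-hand side; a difference of 1.0 kcal/mol or less is too close to call; above that, the lower reaction energy is the more negative or less positive one; the four numbers rest on the structures optimised at B3LYP-D3(BJ)/def2-SVP, on which the harmonic frequencies are computed at the same level; in the free energies the temperature is 298.15 K and each molecule is an ideal gas at 1 atm; where one molecule becomes two, vibration is traded for the free motion of a further molecule, and the entropy so gained puts the reaction energy in free energy below the electronic one.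

The reaction energies in electronic energy are 17.1 kcal/mol (the 3,3,3-trifluoropropyl member) and 9.6 kcal/mol (the but-3-enyl member); the difference comes to 7.5 kcal/mol, and the lower value belongs to the but-3-enyl member.

For the reaction energy in free energy the calculation returns -0.6 kcal/mol for the 3,3,3-trifluoropropyl member and -7.0 kcal/mol for the but-3-enyl member; the two differ by 6.4 kcal/mol, with the but-3-enyl member the lower.

The difference, the but-3-enyl member's reaction energy less the 3,3,3-trifluoropropyl member's, is what a formal exchange would cost or give: the but-3-enyl member's reaction forwards together with the 3,3,3-trifluoropropyl member's backwards.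

As the kind of energy changes, the 3,3,3-trifluoropropyl member's reaction energy shifts by -17.7 kcal/mol, the but-3-enyl member's by -16.6 kcal/mol; that takes the difference from -7.5 kcal/mol to -6.4 kcal/mol: a change of 1.1 kcal/mol.

For this class the count runs over 124 pairs, which draw on 141 reactions: the median sizes are 18.4 kcal/mol for the shift of a reaction energy and 0.6 kcal/mol for the change of a difference; in eight pairs out of ten the change stays at 1.0 kcal/mol or less; 96 pairs can be ranked in electronic energy, and in free energy the ranking is unchanged in 85, reversed in none and lost, as too close, in 11; the pairs counted for the class include this pair.

For one more pair from the class, the difference in electronic energy serves as the estimate in free energy, to within 1.0 kcal/mol eight times out of ten; the lower member stays the lower in 85 of 96 pairs that can be ranked; for a single reaction energy the median shift is 18.4 kcal/mol: at least twice a difference's 0.6 kcal/mol; what is measured is the change of the kind of energy, not the error of the harmonic treatment.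

This pair's own difference changes by 1.1 kcal/mol between the two settings, outside the rule's 1.0 kcal/mol; the but-3-enyl member stays the lower member, in electronic energy and in free energy.

How often such an estimate holds was counted on some computed cases of the class; for further cases it may hold less often.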